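The bonds to watch in `CC(=O)[C:4](=[O:9])[CH2:6][Si:7](C)(C)C>>CC(=O)[C:4]([O:9][Si:7](C)(C)C)=[CH2:6]` are Si7-O9, which has to be made, and Si7-C6, which has to be broken. As drawn, from left to right, this step is a 1,3-shift of a silyl group from carbon to oxygen.

The left side comes first: `CC(=O)[C:4](=[O:9])[CH2:6][Si:7](C)(C)C`. It is a short open chain with two ketone carbonyls side by side. One of them belongs to an acetyl group, a methyl on a carbonyl carbon, and that group is attached directly to C4. C4 is the second carbonyl carbon, and its oxygen is O9. The third substituent on C4 is the methylene carbon C6. C6 carries two hydrogens and the silicon Si7, and Si7 carries three methyl groups, so the silyl group is a trimethylsilyl group. There is no ring anywhere in this molecule and no formal charge on any atom.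

On the right side stands `[CH2:6]=[C:4]([O:9][Si:7](C)(C)C)C(C)=O`. The same trimethylsilyl group is there, with the same three methyl groups on Si7, but its fourth bond now goes to O9. O9 sits between C4 and Si7, and the product is a silyl enol ether. C6 has kept both hydrogens and is now the methylene end of a carbon-carbon double bond. C4 is the inner carbon of that double bond, and it bears O9, C6 and the acetyl group.

Two further bonds have to change in the same step. C6-C4 rises to a double bond. C4-O9 drops to a single bond. That makes four bonds in the account: one formed, one broken and two that change order.

The acetyl group is a bystander as drawn: its carbonyl and its methyl appear unchanged on both sides, and it stays on C4. In the reactant its carbonyl stands next to the carbonyl at C4; in the product it stands next to the new carbon-carbon double bond. No atom enters or leaves, so the two sides are isomers, and the scheme shows no reagent and no second molecule. The trimethylsilyl group travels within the one molecule from C6 to O9, the two ends of a three-atom stretch with C4 in the middle.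

Energies are electronic, at B3LYP-D3(BJ)/def2-SVP in the gas phase, counted from the minimum at the reactant end of the path; how far a bond has come means the share made of its change in Wiberg bond order between the path's two ends. The barrier comes to 37.2 kcal/mol, the reaction energy to -9.8 kcal/mol. The saddle point in numbers: Si7-O9 2.04 Å (bond order 0.36) and Si7-C6 2.31 Å (bond order 0.34). The 56 steps of its class, computed alike, have a median of 54% for how far the two forming and breaking bonds have come at the saddle point, and eight of ten lie between 52% and 55%; here it is 52% on the mean: this step lies at the lower edge of that span, within a point of its end. Cut in two at their median reaction energy, -7.7 kcal/mol, these steps stand so: the more downhill half has its saddle points at a median of 54%, the other half at 54%: within a point of each other: in this class the two halves do not part; this step is of the more downhill half. Its class beside two others computed alike, in the order of their median reaction energies; each gives that median and the median of how far the bonds have come at the saddle points: a 1,3-dipolar cycloaddition of a nitrile oxide to an alkene, 1,474 steps: -34.6 kcal/mol, 26%; this step's class, 56 steps: -7.7 kcal/mol, 54%; an ester pyrolysis (syn elimination of an acid from a carboxylic or carbonic ester), 68 steps: +9.2 kcal/mol, 53%. Eight of ten or more of the steps of this step's class keep within 2 points of its median; allow for as much on a next step of the class. At the more reliable ωB97M-V/def2-TZVP the median reaction energy for the 1,3-dipolar cycloaddition of a nitrile oxide to an alkene would be about -45 kcal/mol in place of -34.6 kcal/mol.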